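Let us draw the step on the board and see which groups sit where: `C[B:1](C)[CH2:9]/[CH:6]=[CH:7]\CC#N>>C[B:1](C)[C@H:7](CC#N)[CH:6]=[CH2:9]`. B1 carries two methyl groups and sits on the methylene end, C9. C6 stands between C9 and C7, and C7 carries a hydrogen and a cyanomethyl group. In the drawing, B1-C7 forms and B1-C9 breaks, C9-C6 rises to a double bond and C6-C7 drops to a single bond. As drawn, from left to right, this step is a 1,3-borotropic shift of an allylboron compound.

From the structures one would expect the vacant p orbital of boron to accept electron density from the pi bond as B1-C9 loosens. We would then expect a compact cyclic arrangement with boron bridging C9 and C7. The forecaster reasoned that the cyanomethyl group on C7 should pull electron density from the allyl fragment and raise the barrier a little. The forecaster expected a mildly uphill step, with a terminal alkene in place of an internal one. These effects should put the barrier somewhat above that of the parent unsubstituted allyl compound. Bond making and bond breaking should be coupled through the same delocalized electrons, so the forecaster expected the two bond changes to proceed together. A mildly uphill step should have a transition state roughly midway. The forecaster expected a path in a single stage, with no intermediate.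

Now we walk the path from the reactant end. The level is B3LYP-D3(BJ)/def2-SVP in the gas phase and the energies are given in electronic energy, unless something else is named; a barrier is counted from the minimum at the reactant end of the path. The bond orders are of Wiberg's kind, in the IAO basis and the charges are IAO charges.

Where does the transition state lie? The transition state lies at 51% of the stretch of the path in which the bonds change. We keep our eyes on B1, C7 and C9: at 51% of the stretch of the path in which the bonds change the electronic energy at B3LYP-D3(BJ)/def2-SVP in the gas phase is 16.8 kcal/mol above the minimum at the reactant end of the path, with B1-C7 at 1.89 Å (bond order 0.54), B1-C9 at 1.80 Å (0.61).

For the height of the climb we have a 14.4 kcal/mol barrier in electronic energy above the minimum at the reactant end of the path at ωB97M-V/def2-TZVP//B3LYP-D3(BJ)/def2-SVP in the gas phase. Beside it stands a 16.8 kcal/mol barrier in electronic energy above the minimum at the reactant end of the path at B3LYP-D3(BJ)/def2-SVP in the gas phase. The blind forecast of 14.0 kcal/mol for the barrier in electronic energy above the minimum at the reactant end of the path at B3LYP-D3(BJ)/def2-SVP in the gas phase was 2.8 kcal/mol too low.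

Concerning the place of the saddle point on the way, the blind forecast that the transition state would be central holds: the two forming and breaking bonds have made 47% of their change in bond order at the transition state, on average: by that measure (under 40% early, over 60% late) it is central; where it lies on the way, in per cent of the stretch, is another measure.

Do the two bonds at B1 change in one motion, or one after the other? The blind forecast that the two bonds would change together along the path has the numbers leaning against it: they put the forming of B1-C7 ahead of the breaking of B1-C9, though not by enough on every measure for a firm call. Along the stretch, B1-C7 reaches half of its change at 47% of the stretch of the path in which the bonds change, and B1-C9 reaches half of its change at 59% of that stretch.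

The blind forecast that the path would run in one stage holds: the path has a single stage.

Now we return to B1, C7 and C9: at 100% of the stretch of the path in which the bonds change the electronic energy at B3LYP-D3(BJ)/def2-SVP in the gas phase is 5.7 kcal/mol above the minimum at the reactant end of the path, with B1-C7 at 1.60 Å (bond order 0.92), B1-C9 at 2.63 Å (0.12). At 100% of that stretch the path is not yet at its end: the energy there lies 4.5 kcal/mol above the minimum at the product end of the path. The whole step carries a 1.2 kcal/mol reaction energy in electronic energy between the minima at the two ends of the path at B3LYP-D3(BJ)/def2-SVP in the gas phase.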